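What does "the barrier" of this step mean, and is it a single number?

Let us take it slowly, from the structures. In `C[N+:5](=[CH2:8])[N-:3]C(=O)C(F)(F)F` the methylene carbon C8 and a methyl group sit on the cationic nitrogen N5, and the next atom, the anionic nitrogen N3, carries the trifluoroacetyl group. In `C1COC([C:7]#[CH:6])O1` the triple bond joins C6, which bears a hydrogen, to C7, which bears the acetal ring. The whole step is drawn as `C[N+:5](=[CH2:8])[N-:3]C(=O)C(F)(F)F.C1COC([C:7]#[CH:6])O1>>C[N:5]1[CH2:8][C:7](C2OCCO2)=[CH:6][N:3]1C(=O)C(F)(F)F`. In it C8-C7 and N3-C6 form, C8-N5 drops to a single bond, and C7-C6 is a triple bond on the left and a double bond on the right. The step drawn here, read from left to right, is a 1,3-dipolar cycloaddition of an azomethine imine to an alkyne.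

Before any number, take the forecast made from the drawings alone. The forecaster reasoned that the trifluoroacetyl group spread the negative charge of N3 into the carbonyl. The forecaster judged the acetal only a weak activator of the alkyne. Both points should argue against a very low barrier. The forecaster reasoned that two new sigma bonds would replace one alkyne pi bond and the weak pi component of the dipole. It expected the ring closure to release energy, and it judged that the loss of the stabilised dipole would trim that gain.

Now for the numbers: here the level is ωB97M-V/def2-TZVP//B3LYP-D3(BJ)/def2-SVP in the gas phase, energies are told in electronic energy and a barrier is measured from the complex of the two partners, save where something else is named. The calculation finds a 13.6 kcal/mol barrier at ωB97M-V/def2-TZVP//B3LYP-D3(BJ)/def2-SVP in the gas phase, in electronic energy, above the complex of the two partners. The blind forecast of 16.0 kcal/mol for the barrier in electronic energy above the complex of the two partners at ωB97M-V/def2-TZVP//B3LYP-D3(BJ)/def2-SVP in the gas phase came out 2.4 kcal/mol too high.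

That is one barrier of several, so let us change the kind of energy one term at a time. Adding zero-point energy brings a 13.7 kcal/mol barrier at ωB97M-V/def2-TZVP//B3LYP-D3(BJ)/def2-SVP in the gas phase, in electronic energy with zero-point energy, above the complex of the two partners. Enthalpy brings a 12.9 kcal/mol barrier at ωB97M-V/def2-TZVP//B3LYP-D3(BJ)/def2-SVP in the gas phase, in enthalpy, above the complex of the two partners.

The free energy of activation is the gap in Gibbs energy between the saddle point and its starting minimum, with enthalpy and entropy both included. The harmonic treatment gives a 15.3 kcal/mol barrier at ωB97M-V/def2-TZVP//B3LYP-D3(BJ)/def2-SVP in the gas phase, in free energy (harmonic, 1 atm), above the complex of the two partners. Treating the low modes after Grimme gives a 14.7 kcal/mol barrier at ωB97M-V/def2-TZVP//B3LYP-D3(BJ)/def2-SVP in the gas phase, in free energy (low modes after Grimme, 1 atm), above the complex of the two partners. Changing the standard state gives a 15.3 kcal/mol barrier at ωB97M-V/def2-TZVP//B3LYP-D3(BJ)/def2-SVP in the gas phase, in free energy (harmonic, 1 M), above the complex of the two partners. With the low modes treated after Grimme, that state gives a 14.7 kcal/mol barrier at ωB97M-V/def2-TZVP//B3LYP-D3(BJ)/def2-SVP in the gas phase, in free energy (low modes after Grimme, 1 M), above the complex of the two partners.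

The same passage to free energy can be read on the level that made the geometries. There, the barrier, counted from the complex of the two partners, rises by 1.7 kcal/mol when free energy (harmonic, 1 atm) takes the place of electronic energy at B3LYP-D3(BJ)/def2-SVP in the gas phase. With the low modes treated, the barrier, counted from the complex of the two partners, rises by 1.1 kcal/mol when free energy (low modes after Grimme, 1 atm) takes the place of electronic energy at B3LYP-D3(BJ)/def2-SVP in the gas phase.

Next, keep the structures and change the method. Level after level on the same structures (the saddle point and the minima on both sides, from B3LYP-D3(BJ)/def2-SVP), the barrier in electronic energy above the complex of the two partners in the gas phase reads 10.6 kcal/mol at B3LYP-D3(BJ)/def2-SVP, 12.4 kcal/mol at B3LYP-D3(BJ)/def2-TZVP, 13.1 kcal/mol at M06-2X/6-31G(d), 13.9 kcal/mol at ωB97X-D/6-311+G(d,p) and 13.6 kcal/mol at ωB97M-V/def2-TZVP. Each method can also be set against the one that made the geometries. Going from B3LYP-D3(BJ)/def2-SVP to B3LYP-D3(BJ)/def2-TZVP//B3LYP-D3(BJ)/def2-SVP, in electronic energy in the gas phase, raises the barrier, counted from the complex of the two partners, by 1.8 kcal/mol. Going from B3LYP-D3(BJ)/def2-SVP to M06-2X/6-31G(d)//B3LYP-D3(BJ)/def2-SVP, in electronic energy in the gas phase, raises the barrier, counted from the complex of the two partners, by 2.5 kcal/mol. Going from B3LYP-D3(BJ)/def2-SVP to ωB97X-D/6-311+G(d,p)//B3LYP-D3(BJ)/def2-SVP, in electronic energy in the gas phase, raises the barrier, counted from the complex of the two partners, by 3.3 kcal/mol.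

So much for the climb; the path then runs on to the ring `CN1CC(C2OCCO2)=CN1C(=O)C(F)(F)F`. The cycloaddition has a -57.7 kcal/mol reaction energy at B3LYP-D3(BJ)/def2-SVP in the gas phase, in electronic energy, between the minima at the two ends of the path. It also has a -57.8 kcal/mol reaction energy at ωB97M-V/def2-TZVP//B3LYP-D3(BJ)/def2-SVP in the gas phase, in electronic energy, between the minima at the two ends of the path. The blind forecast of -47.0 kcal/mol for the reaction energy in electronic energy between the minima at the two ends of the path at ωB97M-V/def2-TZVP//B3LYP-D3(BJ)/def2-SVP in the gas phase came out 10.8 kcal/mol too high.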